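I start with what is drawn. The reactant is `C[CH:4]([NH2:1])[C:2](C)(N)[CH:3]=O`. C4 carries a methyl group, one hydrogen and the amino group N1. Its neighbour C2 carries a methyl group, a second amino group and the formyl carbon C3. C3 has its oxygen and one hydrogen. The products are `C/[CH:4]=[C:2](/C)N` and `O=[CH:3][NH2:1]`.

Now the bonds. N1-C3 forms. C2-C3 breaks. C4-N1 breaks. Between C2 and C4 a single bond is drawn in the reactant and a double bond in the product. The atoms N1, C3, C2 and C4 make a ring of four reacting atoms. The amino group moves from C4 to the formyl carbon, and the skeleton splits into two molecules.

What would one expect from the structures alone? The forecaster reasoned that the amino group on C2 would support C2 as the formyl carbon leaves, so that this cleavage should be the easiest part. It thought that the amino group on C4 would be a poor leaving group, so its departure should come after the carbon-carbon cleavage. The forecaster pictured an addition of N1 to C3 that would be followed by a fragmentation, as two stages over a single transition state. It expected that transition state to be late. The forecaster judged that the four-membered arrangement and the uncatalysed carbon-carbon cleavage should be costly, and it guessed a barrier on that ground.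

Now I walk the path. I fix the conventions before any value. For the energies, the level is B3LYP-D3(BJ)/def2-SVP in the gas phase and the energies are given in electronic energy, unless something else is named; a barrier is counted from the minimum at the reactant end of the path. For the bonds, by bond order is meant the Wiberg bond order in the IAO basis, by charge the IAO charge.

I begin at the reactant end and look at where N1 stands relative to C3, and at the two bonds that have to go. In the calculation, at 1% of the stretch of the path in which the bonds change the electronic energy at B3LYP-D3(BJ)/def2-SVP in the gas phase is 9.7 kcal/mol above the minimum at the reactant end of the path, with N1-C3 at 2.20 Å (bond order 0.16), C2-C3 at 1.55 Å (0.91), C4-N1 at 1.47 Å (0.99).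

Next question: where is the top? The climb comes out as a 53.8 kcal/mol barrier in electronic energy above the minimum at the reactant end of the path at B3LYP-D3(BJ)/def2-SVP in the gas phase. Single points on the same geometries give a 58.5 kcal/mol barrier in electronic energy above the minimum at the reactant end of the path at ωB97M-V/def2-TZVP//B3LYP-D3(BJ)/def2-SVP in the gas phase. On the height, the blind forecast of 45.0 kcal/mol for the barrier in electronic energy above the minimum at the reactant end of the path at B3LYP-D3(BJ)/def2-SVP in the gas phase was 8.8 kcal/mol too low.

Where on the stretch does that top lie? By the computed path, the transition state comes at 58% of the stretch of the path in which the bonds change. The blind forecast that the transition state would be late does not hold: judged by how far the bond changes have come, the transition state is central.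

Now the sequence. I take the new bond and the carbon-carbon bond as a pair. As for these two, along the path N1-C3 changes before C2-C3. For the two breaking bonds, the blind forecast that C2-C3 would change before C4-N1 along the path stays open: the calculation does not settle it.

Does the path pause between making and breaking? Regarding its shape, the forecast that the path would run in two stages does not hold: along the path the bonds change in one stage.

I finish at the product end. There I look at the bond between N1 and the formyl carbon, and at the distances from C2 to C3 and from C4 to N1. The optimised path shows that at 99% of the stretch of the path in which the bonds change the electronic energy at B3LYP-D3(BJ)/def2-SVP in the gas phase is 20.5 kcal/mol above the minimum at the reactant end of the path, with N1-C3 at 1.40 Å (bond order 1.11), C2-C3 at 2.49 Å (0.05), C4-N1 at 2.61 Å (0.01).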